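I start with what is drawn. The reactant is `O=[C:8]([OH:9])[CH:3]1CC[C:4]1=[O:7]`. A four-membered carbon ring carries two groups on neighbouring carbons. C4 is the ketone carbon, doubly bonded to O7. C3, right next to it, bears the carboxylic acid group. In that group C8 is bonded to C3 and to the hydroxyl oxygen O9, and O9 holds H9.

The products are `C1C[CH:3]=[C:4]1[OH:7]` and `O=[C:8]=[O:9]`. I list what has to happen. O7-H9 forms. O9-H9 breaks. C3-C8 breaks. C3-C4 rises to a double bond. C4-O7 drops to a single bond. C8-O9 rises to a double bond. I count the reacting atoms: H9, O9, C8, C3, C4, O7. At the transition state they make a ring of six atoms.

Now I note what one would expect from the drawings alone. The forecaster reasoned that turning the ketone carbon into one end of a double bond inside the small ring should leave the enol poorly stabilised. It reasoned that this would push the barrier above the ordinary value for this kind of carbon dioxide loss. The forecaster thought that hydrogen is the light, fast mover, so that O9-H9 would stretch before O7-H9 forms. The transition state was expected to be central, with the hydrogen shared and the carbon-carbon bond partly broken. The forecaster argued that all motions would pass through one saddle point, so that the path would run in one stage.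

Now I walk the path. I fix my terms before any number: by bond order is meant the Wiberg bond order in the IAO basis. And for the energies: energies are given in electronic energy at B3LYP-D3(BJ)/def2-SVP in the gas phase, unless something else is named, and a barrier is counted from the minimum at the reactant end of the path.

Where does H9 sit at the top, and how much of C3-C8 is left there? I look at the three bonds that form or break, and I find that 45% into the stretch of the path in which the bonds change, the electronic energy at B3LYP-D3(BJ)/def2-SVP in the gas phase stands at 25.9 kcal/mol above the minimum at the reactant end of the path; O7-H9 is 1.05 Å long (bond order 0.63), O9-H9 is 1.54 Å long (0.21), C3-C8 is 1.81 Å long (0.55). This point is the summit itself: the transition state lies at 45% of the stretch of the path in which the bonds change.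

How high is that summit? For the climb the calculation gives a barrier in electronic energy above the minimum at the reactant end of the path at B3LYP-D3(BJ)/def2-SVP in the gas phase that comes to 25.9 kcal/mol. A second level on the same geometry yields a barrier in electronic energy above the minimum at the reactant end of the path at ωB97M-V/def2-TZVP//B3LYP-D3(BJ)/def2-SVP in the gas phase that comes to 29.7 kcal/mol. On the height, the blind forecast of 29.0 kcal/mol for the barrier in electronic energy above the minimum at the reactant end of the path at B3LYP-D3(BJ)/def2-SVP in the gas phase came out 3.1 kcal/mol too high.

Next I ask about the placement of the summit. The blind forecast that the transition state would be central does not hold: judged by how far the bond changes have come, the transition state is late.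

Now the sequence. I take the two bonds to hydrogen as a pair. O7-H9 is half changed at 33% of the stretch of the path in which the bonds change, and O9-H9 is half changed at 33% of that stretch. The carbon-carbon bond has its own mark: C3-C8 is half changed at 51% of that stretch. For the two bonds to H9 against each other, the blind forecast that O9-H9 would change before O7-H9 along the path does not hold: along the path O7-H9 and O9-H9 change together. Against the carbon skeleton, along the path O9-H9 changes before C3-C8.

Does the path pause anywhere between these events? The blind forecast that the path would run in one stage holds: along the path the bonds change in one stage.

I commit to that and go on to the product end. What to look at there is whether carbon dioxide has let go of C3, and how the former H9 sits on O7. Close to the end of the stretch, 98% into the stretch of the path in which the bonds change, the electronic energy at B3LYP-D3(BJ)/def2-SVP in the gas phase stands at 15.3 kcal/mol above the minimum at the reactant end of the path; O7-H9 is 0.97 Å long (bond order 0.80), O9-H9 is 1.95 Å long (0.05), C3-C8 is 2.37 Å long (0.09).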